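Start with what surrounds the sulfur in the reaction as drawn: `COC(OC)[C@:2]1(C)[CH:6]=[CH:3][CH2:4][S:1]1(=O)=O>>COC(OC)/[C:2](C)=[CH:6]\[CH:3]=[CH2:4].O=[S:1]=O`. As drawn, from left to right, this step is a cheletropic loss of sulfur dioxide from a 3-sulfolene to a diene. What sits on S1? You find two oxygens, each joined by a double bond, and two ring carbons, C2 and C4. The reactant is a five-membered ring, running S1, C2, C6, C3, C4 and back to S1, with its ring double bond between C6 and C3. What does each carbon on sulfur carry? C4 is a methylene carbon with two hydrogens. C2 has no hydrogen: it bears a methyl group and a dimethoxymethyl group, and with S1 and C6 these make four different partners, drawn as a stereocentre. Now read the product side. Which bonds are gone? C2-S1 breaks, and C4-S1 breaks. One product is sulfur dioxide, S1 with its two oxygens. The other is the diene, an open chain of C2, C6, C3 and C4. In that chain, C2-C6 rises to a double bond, C3-C4 rises to a double bond, and C6-C3 drops to a single bond. As drawn, the dimethoxymethyl carbon and C3 stand cis across C2-C6, and C2 is a stereocentre no longer. The geometries come from B3LYP-D3(BJ)/def2-SVP and stay the same at both levels; the energies are electronic, in the gas phase; by reaction energy is meant the difference between the separate, relaxed molecules of the two sides. At M06-2X/def2-TZVP this step's reaction energy is 18.3 kcal/mol; at ωB97M-V/def2-TZVP it is 18.7 kcal/mol; that is a shift of +0.4 kcal/mol. For this class (493 counted steps), the shift has its median at +0.8 kcal/mol; +0.4 kcal/mol to +1.5 kcal/mol holds eight of ten; this step, one of those counted, lies at the lower end of that span. Given a further step of the class, add 0.8 kcal/mol to its reaction energy at M06-2X/def2-TZVP to estimate the one at ωB97M-V/def2-TZVP, with a margin of 0.7 kcal/mol, as far as that span reaches from the median; the margin is on the shift between the two levels alone, not on how accurate either level is. For this step the rule yields 18.3 kcal/mol plus 0.8 kcal/mol, that is 19.1 kcal/mol; the calculation at ωB97M-V/def2-TZVP has 18.7 kcal/mol, 0.4 kcal/mol away, inside the margin.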